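`O[c:3]1[n:7][nH][c:5](O)[cH:2]1`

Start from the drawings. Every member is a five-membered ring with two adjacent nitrogens, one of them carrying a hydrogen, the other (N7) bare. C5 carries a hydroxy group and sits next to the nitrogen with the hydrogen. C2 carries a hydrogen and lies between C5 and C3. C3 is bonded to N7 and holds the group that varies. For the hydroxy member the reaction reads `O[c:3]1[n:7][nH][c:5](O)[cH:2]1>>O[C:3]1=[CH:2][C:5]2(O)N[N:7]12`.

What happens in all four: N7 and C5 stand across the ring from each other, separated by the nitrogen with the hydrogen on one side and by C3 and C2 on the other. The C5-N7 bond forms. That cuts the ring in two: a three-membered ring of one carbon and both nitrogens, and a four-membered ring of three carbons and one nitrogen. C5 ends up with four single bonds, still holding its hydroxy group. The double bond drawn in the product lies between C3 and C2.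

What differs: only the group on C3. Its carbon is a direct neighbour of N7, one end of the new bond, and it is two bonds away from C5, the other end. Reactants in turn: hydroxy `O[c:3]1[cH:2][c:5](O)[nH][n:7]1`, amino `N[c:3]1[cH:2][c:5](O)[nH][n:7]1`, hydrogen `O[c:5]1[cH:2][cH:3][n:7][nH]1`, methyl `C[c:3]1[cH:2][c:5](O)[nH][n:7]1`. Grouping as drawn: the hydroxy and amino members attach to C3 through an atom with a lone pair, the methyl member through carbon, and the hydrogen member has nothing there but a hydrogen.

The forecast, made from the structures alone. The forecaster reasoned that a donor group on C3 would conjugate through C3 into N7 and stabilise the flat reactant ring. It reasoned that this conjugation would be given up as N7 bends toward C5, and that C3 would then be an ordinary alkene carbon where a donor should help much less. A strong donor should therefore stabilise the reactant more than the transition state, and the barrier would go up with donor strength. The forecaster judged amino the best donor, hydroxy weaker, methyl mild and hydrogen none. The expected order of barriers, from the bottom, was hydrogen, methyl, hydroxy, amino.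

Convention for everything below: the level is ωB97M-V/def2-TZVP//B3LYP-D3(BJ)/def2-SVP in the gas phase and the energies are given in electronic energy, unless something else is named; a barrier is counted from the minimum at the reactant end of the path.

Now the ranking: the blind forecast that the barriers would rise in the order the hydrogen member, the methyl member, the hydroxy member and the amino member does not hold: in rising order of the barrier in electronic energy above the minimum at the reactant end of the path at ωB97M-V/def2-TZVP//B3LYP-D3(BJ)/def2-SVP in the gas phase: the amino member, 80.2 kcal/mol; the hydroxy member, 82.5 kcal/mol; the methyl member, 88.2 kcal/mol; the hydrogen member, 91.6 kcal/mol. Across the series the calculation gives a range of 11.4 kcal/mol between the lowest and the highest value of the barrier in electronic energy above the minimum at the reactant end of the path at ωB97M-V/def2-TZVP//B3LYP-D3(BJ)/def2-SVP in the gas phase in the series. On the geometry level alone the spread comes out as a range of 12.3 kcal/mol between the lowest and the highest value of the barrier in electronic energy above the minimum at the reactant end of the path at B3LYP-D3(BJ)/def2-SVP in the gas phase in the series. As for where the saddle point lies on the path, the transition state is central in all four members.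

Next quantity: how much energy the bicyclic product costs. The four values stand in rising order of the reaction energy in electronic energy between the minima at the two ends of the path at ωB97M-V/def2-TZVP//B3LYP-D3(BJ)/def2-SVP in the gas phase: the amino member, 70.3 kcal/mol; the hydroxy member, 73.4 kcal/mol, and the methyl member, 74.0 kcal/mol, about the same; the hydrogen member, 77.2 kcal/mol.

Does the reaction energy go along with the barrier here?

Among the four members, in every pair that differs in both, the lower barrier in electronic energy above the minimum at the reactant end of the path at ωB97M-V/def2-TZVP//B3LYP-D3(BJ)/def2-SVP in the gas phase goes with the lower reaction energy between the minima at the two ends of the path; in one further pair the barrier differs though the reaction energy does not.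

Then the charges at the two ends of the new bond. A note on definitions: by bond order is meant the Wiberg bond order in the IAO basis, by charge the IAO charge, at B3LYP-D3(BJ)/def2-SVP. At the nitrogen end the computed structures show N7 with a charge of -0.42 e at the transition state of the hydroxy member and N7 with a charge of -0.41 e at the transition state of the amino member. The other two members have N7 with a charge of -0.38 e at the transition state of the hydrogen member and N7 with a charge of -0.39 e at the transition state of the methyl member. At the carbon end, for reference, there is C5 with a charge of 0.47 e at the transition state of the hydroxy member and C5 with a charge of 0.46 e at the transition state of the hydrogen member.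

Does the charge on N7 go along with the barrier?

Among the four members, in every pair that differs in both, the lower barrier in electronic energy above the minimum at the reactant end of the path at ωB97M-V/def2-TZVP//B3LYP-D3(BJ)/def2-SVP in the gas phase goes with the more negative charge on N7 at the transition state; in three further pairs the barrier differs though that charge does not.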